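`CCC[C:9]1=[C:4](C#N)[C:8](=[O:1])[C:5](=[O:10])[O:3]1`

Let us look at the board. The five-membered ring carries a propyl group on C9, a cyano group on C4, a carbonyl at C8 with O1 and a second carbonyl at C5 with O10. O3 joins C5 back to C9, and C9 and C4 share the ring double bond. Here is the step as we draw it: `CCC[C:9]1=[C:4](C#N)[C:8](=[O:1])[C:5](=[O:10])[O:3]1>>CCC[C:9]([C:4](C#N)=[C:8]=[O:1])=[O:3].[C-:5]#[O+:10]`. As drawn, from left to right, this step is a loss of carbon monoxide from a furan-2,3-dione to an alpha-oxoketene. Reading across, O3-C5 and C5-C8 break, C5 leaves with O10, C5-O10 rises to a triple bond, O3-C9 rises to a double bond, C8-C4 rises to a double bond, and C4-C9 drops to a single bond.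

What can we think before any number? The forecaster reasoned that stretching C5-C8 should cost little because the two adjacent carbonyls sit in a small electron-poor ring. It reasoned that the ketene growing at C8 should be conjugated across C4 to the cyano group and to the new ketone at C9. The forecaster argued that the transition state would share the delocalization of the product ketene. The forecaster judged the height of the climb from those two arguments. For the reaction energy, the forecaster reasoned that the two lost single bonds would be roughly repaid by the ketene cumulation, the triple bond of carbon monoxide and the opened ring. It concluded that the electronic energy should end close to thermoneutral and on the uphill side.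

How high is the climb, then? Energies are given in electronic energy at ωB97M-V/def2-TZVP//B3LYP-D3(BJ)/def2-SVP in the gas phase, unless something else is named, and a barrier is counted from the reactant at its lowest located minimum. The calculation gives a barrier in electronic energy above the reactant at its lowest located minimum at ωB97M-V/def2-TZVP//B3LYP-D3(BJ)/def2-SVP in the gas phase that comes to 27.0 kcal/mol. On the height of that climb, the blind forecast of 27.0 kcal/mol for the barrier in electronic energy above the reactant at its lowest located minimum at ωB97M-V/def2-TZVP//B3LYP-D3(BJ)/def2-SVP in the gas phase was exactly right, which counts as a hit.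

Now we walk along the kinds of energy. One rung along stands a barrier in electronic energy with zero-point energy above the reactant at its lowest located minimum at ωB97M-V/def2-TZVP//B3LYP-D3(BJ)/def2-SVP in the gas phase that comes to 24.3 kcal/mol. The enthalpy of activation is the difference in enthalpy between the saddle point and the reactant, with zero-point and thermal energy counted at both ends. Here we have a barrier in enthalpy above the reactant at its lowest located minimum at ωB97M-V/def2-TZVP//B3LYP-D3(BJ)/def2-SVP in the gas phase that comes to 25.0 kcal/mol. The next rung brings a barrier in free energy (harmonic, 1 atm) above the reactant at its lowest located minimum at ωB97M-V/def2-TZVP//B3LYP-D3(BJ)/def2-SVP in the gas phase that comes to 23.3 kcal/mol. Beside it we write a barrier in free energy (low modes after Grimme, 1 atm) above the reactant at its lowest located minimum at ωB97M-V/def2-TZVP//B3LYP-D3(BJ)/def2-SVP in the gas phase that comes to 23.5 kcal/mol. Turning to the standard state, we note a barrier in free energy (harmonic, 1 M) above the reactant at its lowest located minimum at ωB97M-V/def2-TZVP//B3LYP-D3(BJ)/def2-SVP in the gas phase that comes to 23.3 kcal/mol. Its partner is a barrier in free energy (low modes after Grimme, 1 M) above the reactant at its lowest located minimum at ωB97M-V/def2-TZVP//B3LYP-D3(BJ)/def2-SVP in the gas phase that comes to 23.5 kcal/mol.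

Next we hold the structures still and change the method. Keeping the structures of the saddle point and of the minima on both sides as B3LYP-D3(BJ)/def2-SVP gave them, the barrier in electronic energy above the reactant at its lowest located minimum in the gas phase is 28.5 kcal/mol at B3LYP-D3(BJ)/def2-SVP, 27.0 kcal/mol at B3LYP-D3(BJ)/6-31G(d), 33.3 kcal/mol at ωB97X-D/def2-SVP and 27.0 kcal/mol at ωB97M-V/def2-TZVP. On the board, going from B3LYP-D3(BJ)/def2-SVP to B3LYP-D3(BJ)/6-31G(d)//B3LYP-D3(BJ)/def2-SVP, in electronic energy in the gas phase, lowers the barrier, counted from the reactant at its lowest located minimum, by 1.5 kcal/mol. Likewise, going from B3LYP-D3(BJ)/def2-SVP to ωB97X-D/def2-SVP//B3LYP-D3(BJ)/def2-SVP, in electronic energy in the gas phase, raises the barrier, counted from the reactant at its lowest located minimum, by 4.8 kcal/mol.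

Last comes a surrounding medium. Going from the gas phase to a conductor-like polarizable continuum model of acetonitrile at B3LYP-D3(BJ)/def2-SVP, in electronic energy, raises the barrier, counted from the reactant at its lowest located minimum, by 3.6 kcal/mol, and going from the gas phase to the SMD (solvation model based on density) continuum model of acetonitrile at B3LYP-D3(BJ)/def2-SVP, in electronic energy, raises the barrier, counted from the reactant at its lowest located minimum, by 5.4 kcal/mol. In the same way, going from the gas phase to a conductor-like polarizable continuum model of toluene at B3LYP-D3(BJ)/def2-SVP, in electronic energy, raises the barrier, counted from the reactant at its lowest located minimum, by 1.9 kcal/mol, and going from the gas phase to the SMD (solvation model based on density) continuum model of toluene at B3LYP-D3(BJ)/def2-SVP, in electronic energy, raises the barrier, counted from the reactant at its lowest located minimum, by 3.2 kcal/mol.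

Where does the step lead? We note a reaction energy in electronic energy between the minima at the two ends of the path at B3LYP-D3(BJ)/def2-SVP in the gas phase that comes to 20.2 kcal/mol. We also have a reaction energy in electronic energy between the minima at the two ends of the path at ωB97M-V/def2-TZVP//B3LYP-D3(BJ)/def2-SVP in the gas phase that comes to 13.2 kcal/mol. We write a reaction energy in electronic energy between the separate, relaxed molecules of the two sides at ωB97M-V/def2-TZVP//B3LYP-D3(BJ)/def2-SVP in the gas phase that comes to 15.4 kcal/mol. The blind forecast of 4.0 kcal/mol for the reaction energy in electronic energy between the separate, relaxed molecules of the two sides at ωB97M-V/def2-TZVP//B3LYP-D3(BJ)/def2-SVP in the gas phase was 11.4 kcal/mol too low.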